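How long is the forming bond at the saddle point, and what is the barrier, in the step `O(c1c([c:3]c(cc1C=C)N(C[CH:1]=[CH2:7])C(C(=O)OCC)=O)C=C)c1cc2c(c[nH]c2cc1)C(C)C>>C(=O)(C(=O)N1C[C@@H:1]([c:3]2c1cc(c(c2C=C)Oc1cc2c(c[nH]c2cc1)C(C)C)C=C)[CH2:7])OCC`? In the reactant, C3 is a ring carbon carrying the unpaired electron. One ring neighbour of C3 bears the nitrogen and the other bears a vinyl group. The nitrogen carries the allyl group, with C1 as its internal alkene carbon and C7 as its terminal carbon, and also an oxalyl group that ends in an ethyl ester. The ring also carries a second vinyl group and an ether link to an indole unit, neither of them bonded to C3. C1-C3 forms as a new bond, and C7-C1 drops to a single bond, which leaves the unpaired electron on C7. This is a five-membered ring closure by an aryl radical onto an allyl group.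

The forecaster reasoned that an aryl radical is highly reactive and that its new bond is strong. It concluded that the transition state should be early, with a long forming C1-C3 bond. The forecaster expected the ring constraint to make that distance slightly tighter than in an intermolecular case. The tether should add to the barrier, since the new ring must close under constraint. The vinyl group beside C3 was expected to add some hindrance at the attacking centre.

For the forming bond the calculation finds C1-C3 of length 2.38 Å in the transition structure, and the new bond in the product shows C1-C3 of length 1.52 Å in the path's last minimum. The blind forecast of 2.32 Å for C1-C3 in the transition state proved 0.06 Å too short. The bond between the alkene carbons appears as a C7-C1 distance of 1.32 Å at the start of the path, a C7-C1 distance of 1.34 Å at the transition state and a C7-C1 distance of 1.49 Å at the product end.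

For the energies, gas-phase electronic energy is meant, measured from the starting minimum. Both geometries and energies are those of a neural network potential named OrbMol v2. The step needs a 1.4 kcal/mol barrier. The blind guess of 5.5 kcal/mol for the barrier proved 4.1 kcal/mol too high. Overall this step shows a reaction energy of -35.7 kcal/mol between the minima at either end. The path was traced from a single initial conformer. The potential imitates ωB97M-V with def2-TZVPD.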